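The two molecules `C[Si](C)(C)O[C@@H:9]1[CH:5]=[CH:7][S:3]1` and `Fc1ccc([C@H:9]2[CH:5]=[CH:7][S:3]2)cc1` differ in a single group, the one on C9: a trimethylsiloxy group, bound through its oxygen, in one, and a 4-fluorophenyl group, bound through a ring carbon, in the other. Everything else in the two structures is the same: each is a ring of four atoms, with one sulfur, three carbons and one carbon-carbon double bond. In the trimethylsiloxy member the ring opens as `C[Si](C)(C)O[C@@H:9]1[CH:5]=[CH:7][S:3]1>>C[Si](C)(C)O/[CH:9]=[CH:5]/[CH:7]=[S:3]`, and in the 4-fluorophenyl member as `Fc1ccc([C@H:9]2[CH:5]=[CH:7][S:3]2)cc1>>Fc1ccc(/[CH:9]=[CH:5]/[CH:7]=[S:3])cc1`. Read off the drawings, S3-C9 breaks, S3-C7 rises to a double bond, C7-C5 drops to a single bond and C5-C9 rises to a double bond. The varied group sits directly on an atom that loses a bond, and S3 stands at the other end of that bond. What does a change on that atom do to the barrier? What charge sits on each end of the breaking bond at the transition state? And where does each step end?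

Energies are given in electronic energy at ωB97M-V/def2-TZVP//B3LYP-D3(BJ)/def2-SVP in the gas phase and a barrier is counted from the reactant at its lowest located minimum, unless something else is named. In the calculation, going from the 4-fluorophenyl member to the trimethylsiloxy member lowers the barrier in electronic energy above the reactant at its lowest located minimum at ωB97M-V/def2-TZVP//B3LYP-D3(BJ)/def2-SVP in the gas phase by 9.0 kcal/mol, from 21.6 kcal/mol to 12.6 kcal/mol.

Next come the two saddle points. Bond orders are Wiberg bond orders in the IAO basis and charges are IAO charges, at B3LYP-D3(BJ)/def2-SVP. Along the path, the transition state is central in both members. S3-C9 is the one bond drawn as breaking, and its carbon end bears the varied group. The charge on that carbon is the place to begin: the charge on C9 at the transition state of the 4-fluorophenyl member, -0.04 e, is more negative than that at the transition state of the trimethylsiloxy member, 0.18 e. The sulfur end of the same bond comes next: the charge on S3 at the transition state of the trimethylsiloxy member, -0.17 e, is more negative than that at the transition state of the 4-fluorophenyl member, -0.09 e.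

Both paths run on to open chains, `C[Si](C)(C)O/C=C/C=S` and `Fc1ccc(/C=C/C=S)cc1`, each with a carbon-sulfur double bond at one end and the varied group at the other. Between these end points, the reaction energy in electronic energy between the reactant and the product, each at its lowest located minimum at ωB97M-V/def2-TZVP//B3LYP-D3(BJ)/def2-SVP in the gas phase for the trimethylsiloxy member, -10.1 kcal/mol, is lower than that for the 4-fluorophenyl member, -7.1 kcal/mol. The barriers can also be read from the energies of the geometry calculation itself, where the barrier in electronic energy above the reactant at its lowest located minimum at B3LYP-D3(BJ)/def2-SVP in the gas phase for the trimethylsiloxy member, 7.0 kcal/mol, is lower than that for the 4-fluorophenyl member, 14.0 kcal/mol.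

Does the charge on S3 at the transition state go along with the barrier here? In this pair the lower barrier in electronic energy above the reactant at its lowest located minimum at ωB97M-V/def2-TZVP//B3LYP-D3(BJ)/def2-SVP in the gas phase goes with the more negative charge on S3 at the transition state.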